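In `CC(=O)/[CH:2]=[N+:8](/C)[O-:7].C1COC(C[C:6]#[CH:1])O1>>CC(=O)[C@H:2]1[N:8](C)[O:7][C:6](CC2OCCO2)=[CH:1]1`, C2 of the left-hand molecule carries an acetyl group and one hydrogen, and it is double-bonded to N8, which carries a methyl group and O7. O7 holds the negative formal charge and N8 the positive one. In the other molecule C1 is the terminal alkyne carbon with its hydrogen, and C6 carries a methylene group that leads to a five-membered ring with two oxygen atoms.

Which bonds must change? Two bonds form, C2-C1 and O7-C6, and the product holds a five-membered ring of C2, N8, O7, C6 and C1. C2-N8 drops to a single bond, and C1-C6 is drawn triple on the left and double on the right. The step drawn here, read from left to right, is a 1,3-dipolar cycloaddition of a nitrone to an alkyne.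

What structure does the path pass through? The saddle point and the minima on both sides were optimised at B3LYP-D3(BJ)/def2-SVP, and every other level named below is a single point on those geometries. At the saddle point the reacting atoms form a ring of five atoms, and the carbonyl group on C2 is s-trans, with its oxygen on the side of its bond to C2 away from the double bond C2-N8.

How high is that saddle point, and what is the energy of the whole step? Energies are given in electronic energy at B3LYP-D3(BJ)/def2-SVP in the gas phase and a barrier is counted from the separated molecules, unless something else is named. The calculation gives a barrier of 5.6 kcal/mol in electronic energy above the separated molecules at B3LYP-D3(BJ)/def2-SVP in the gas phase. For the whole step it yields a reaction energy that comes to -49.9 kcal/mol in electronic energy between the separate, relaxed molecules of the two sides at B3LYP-D3(BJ)/def2-SVP in the gas phase.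

What does another functional give on the same basis set and the same geometries? That single point yields a barrier of 4.3 kcal/mol in electronic energy above the separated molecules at PBE0-D3(BJ)/def2-SVP//B3LYP-D3(BJ)/def2-SVP in the gas phase, with a reaction energy that comes to -57.4 kcal/mol in electronic energy between the separate, relaxed molecules of the two sides at PBE0-D3(BJ)/def2-SVP//B3LYP-D3(BJ)/def2-SVP in the gas phase. From B3LYP-D3(BJ)/def2-SVP to PBE0-D3(BJ)/def2-SVP//B3LYP-D3(BJ)/def2-SVP the barrier, counted from the separated molecules, falls by 1.3 kcal/mol; both barriers are in electronic energy in the gas phase.

What of ωB97X-D/def2-SVP, again on that basis set? Next comes a barrier of 8.1 kcal/mol in electronic energy above the separated molecules at ωB97X-D/def2-SVP//B3LYP-D3(BJ)/def2-SVP in the gas phase, with a reaction energy that comes to -56.0 kcal/mol in electronic energy between the separate, relaxed molecules of the two sides at ωB97X-D/def2-SVP//B3LYP-D3(BJ)/def2-SVP in the gas phase. From B3LYP-D3(BJ)/def2-SVP to ωB97X-D/def2-SVP//B3LYP-D3(BJ)/def2-SVP the barrier, counted from the separated molecules, rises by 2.5 kcal/mol; both barriers are in electronic energy in the gas phase.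

What does the same functional give with another basis set, in ωB97X-D/6-311+G(d,p)? This single point comes to a barrier of 11.2 kcal/mol in electronic energy above the separated molecules at ωB97X-D/6-311+G(d,p)//B3LYP-D3(BJ)/def2-SVP in the gas phase, with a reaction energy that comes to -50.4 kcal/mol in electronic energy between the separate, relaxed molecules of the two sides at ωB97X-D/6-311+G(d,p)//B3LYP-D3(BJ)/def2-SVP in the gas phase. From B3LYP-D3(BJ)/def2-SVP to ωB97X-D/6-311+G(d,p)//B3LYP-D3(BJ)/def2-SVP the barrier, counted from the separated molecules, rises by 5.6 kcal/mol; both barriers are in electronic energy in the gas phase.

One level remains, ωB97M-V/def2-TZVP. What does it give for this saddle point? Here the step has a barrier of 10.2 kcal/mol in electronic energy above the separated molecules at ωB97M-V/def2-TZVP//B3LYP-D3(BJ)/def2-SVP in the gas phase, with a reaction energy that comes to -52.5 kcal/mol in electronic energy between the separate, relaxed molecules of the two sides at ωB97M-V/def2-TZVP//B3LYP-D3(BJ)/def2-SVP in the gas phase. From B3LYP-D3(BJ)/def2-SVP to ωB97M-V/def2-TZVP//B3LYP-D3(BJ)/def2-SVP the barrier, counted from the separated molecules, rises by 4.6 kcal/mol; both barriers are in electronic energy in the gas phase.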